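Which bonds change in `[Pd:2]([CH2:3][CH2:4]c1ccncc1OC[C@@H]1CCN1)([Cl:1])<-[P:5](C(C)(C)C)(c1c(cccc1)-c1ccccc1)C(C)(C)C>>[PdH:2]<-1([Cl:1])(<-[P:5](C(C)(C)C)(C(C)(C)C)c2ccccc2-c2ccccc2)<-[CH:4](c2ccncc2OC[C@@H]2CCN2)=[CH2:3]1`? In the drawing Pd2-H4 forms while C4-H4 breaks; C4 joins Pd2 as part of the bound alkene. The step is the loss of a beta hydrogen from a palladium alkyl to the metal. Everything below comes from a calculation on this step, set beside a blind forecast of it. Behind both geometries and energies stands the neural network potential OrbMol v2. Now read the rest of the drawing outward from the metal. C3 is bonded to Pd2, C4 is bonded to C3, and C4 also carries a pyridine ring. On that ring the carbon beside the point of attachment holds an ether oxygen, and a methylene group links this oxygen to an azetidine ring, whose ring nitrogen carries a hydrogen. The azetidine carbon bearing the methylene is a stereocentre, and it stays untouched throughout the step. In the starting complex Pd2 carries a biphenylyl di-tert-butylphosphine and chloride. At the start H4 and C4 are held by Pd2 in an agostic contact that is not drawn. On Pd2, C3 lies opposite P5 at the start and the former H4 opposite Cl1 at the end, and no rearranged form was calculated. This is a single step of the cycle, from a complex treated as already formed.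

The forecaster saw the kind of step, the drawing and a short note on the start, and no number. It reasoned that the start was already primed, with the carbon-hydrogen bond stretched against the metal and the geometry for the shift largely set up, which pointed to a small barrier. The phosphine, with its tert-butyl groups and biphenyl arm, kept the metal low-coordinate and left a site open for H4, while chloride left the metal electrophilic enough to accept a hydride. C3 opposite P5 looked strained to the forecaster, a pair of strong donors facing each other, and this was taken to destabilise the start a little and help the step along. The pyridine ring on C4 seemed to make H4 somewhat less hydridic, yet its conjugation with the forming alkene promised to stabilise the product side, and the azetidine ether was set aside as a remote spectator unless its nitrogen-hydrogen group touched the chloride. The product was judged slightly uphill, a strong agostic alkyl giving way to a crowded hydride with a side-on alkene, partly offset by that conjugation. The saddle was pictured as mid-to-late, with the bond from Pd2 to H4 nearly formed and the bond from C4 to H4 well stretched.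

With the forecast on the table, turn to the calculation. OrbMol v2 approximates ωB97M-V/def2-TZVPD, and a small network trained at this level on like steps corrected the electronic energies. Zero-point energy is not part of the electronic energies, and a hydrogen moves in this step. How much energy does the step need? Numbers mean gas-phase electronic energy, measured from the starting minimum. The step needs an activation barrier of 1.2 kcal/mol. A single starting conformer stands behind the barrier. On the barrier the forecaster gave 6.0 kcal/mol, which is 4.8 kcal/mol too high. The second minimum sits 2.7 kcal/mol below the first. On the end minus the start the forecaster offered 3.0 kcal/mol, which is 5.7 kcal/mol too high. One barrier of the step, forward or back, lies near the method's error.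

Follow the atoms around the metal next. At the start Pd2-C4 is 2.28 Å, at the saddle point 2.26 Å. At the transition state Pd2-C3 stands at 2.13 Å; it is 2.02 Å at the start and 2.32 Å at the end. Pd2-P5 is 2.42 Å at the start, 2.35 Å in the transition structure and 2.29 Å at the end. Pd2-Cl1 goes from 2.36 Å at the start to 2.41 Å in the transition structure and to 2.45 Å at the end. C3-C4 is 1.46 Å at the start, 1.40 Å at the transition state and 1.36 Å at the end. The breaking and forming bonds come last, each with its forecast beside it. At the start C4-H4 is 1.24 Å, at the transition state 1.61 Å, and the guess for C4-H4 at the saddle point, 1.58 Å, ended up 0.03 Å too short. At the saddle point Pd2-H4 is 1.54 Å, at the end 1.50 Å, and the forecast of 1.60 Å for Pd2-H4 at the saddle proved 0.06 Å too long.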